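Bonds to account for, by label, in `C[C:2](=[O:5])[C:7](c1ccncc1)=[C:4]=[O:8].C[C:1]#[CH:6]>>C[c:2]1[o:5][c:1](C)[cH:6][c:4](=[O:8])[c:7]1-c1ccncc1`: O5-C1 and C4-C6 are the two that form, and no atom pair bonded on the left comes apart.

As drawn, from left to right, this step is a [4+2] cycloaddition of an alpha-oxoketene with an alkyne to a 4H-pyran-4-one.

Left side, first molecule: `C[C:2](=[O:5])[C:7](c1ccncc1)=[C:4]=[O:8]`. The hub is C7, which carries a pyridine ring through the ring carbon opposite the nitrogen, has a single bond to C2 and a double bond to C4. C4 is the ketene carbon, with its second double bond going to O8. C2 is a ketone carbon, with a methyl group and a double bond to O5. Second molecule: `C[C:1]#[CH:6]`, propyne. C1 carries the methyl group, C6 carries the hydrogen, and the triple bond joins them.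

Right side: `C[c:2]1[o:5][c:1](C)[cH:6][c:4](=[O:8])[c:7]1-c1ccncc1`, a single neutral molecule with a new six-membered ring of five carbons and one oxygen. O5 is now the ring oxygen, bonded to C2 and to C1, the methyl-bearing alkyne carbon. C4 is bonded to C6, the alkyne carbon with the hydrogen, and O8 stays outside the ring as the carbonyl oxygen on C4. Note the orientation as drawn: the two methyl-bearing carbons flank O5, and the pyridine-bearing C7 sits between C2 and C4.

Bond by bond, O5-C2 drops to a single bond and C7-C4 drops to a single bond, while C2-C7 rises to a double bond. C1-C6, a triple bond in propyne, is a double bond in the ring.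

One set of geometries, optimised at B3LYP-D3(BJ)/def2-SVP, serves both levels; each reaction energy is taken between the separate, relaxed molecules of the two sides; the comparison is of electronic energies in the gas phase.

For this step the calculation gives a reaction energy of -65.0 kcal/mol at B3LYP-D3(BJ)/def2-SVP and of -60.0 kcal/mol at ωB97M-V/def2-TZVP: the reaction energy shifts by +5.0 kcal/mol.

Within the class, over 277 counted steps, the median shift is +6.0 kcal/mol and eight of ten fall between +4.5 kcal/mol and +7.2 kcal/mol; among those counted, this step lies inside that span.

With a further step of this class in hand, add 6.0 kcal/mol to its reaction energy at B3LYP-D3(BJ)/def2-SVP to estimate the one at ωB97M-V/def2-TZVP, allowing 1.5 kcal/mol, as far as that span reaches from the median; it is the shift's spread that the margin measures: how near either level comes to the true value is another matter.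

Worked on this step, -65.0 kcal/mol plus 6.0 kcal/mol makes -59.0 kcal/mol; at ωB97M-V/def2-TZVP the calculation gives -60.0 kcal/mol, a gap of 1.0 kcal/mol, inside the margin.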